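What has to be known first is what sits where. The step as drawn is `FC(F)(F)[C:7]([CH:9]=[C:5]=[O:1])=[O:6].C=C[CH:10]=[O:8]>>C=C[C@@H:10]1[O:6][C:7](C(F)(F)F)=[CH:9][C:5](=[O:1])[O:8]1`. In `FC(F)(F)[C:7]([CH:9]=[C:5]=[O:1])=[O:6]` the carbon C7 carries a trifluoromethyl group and the oxygen O6, and C9 links it to the ketene carbon C5, which bears O1. In `C=C[CH:10]=[O:8]` the aldehyde carbon C10 carries a vinyl group and the oxygen O8. The product `C=C[C@H:10]1[O:8][C:5](=[O:1])[CH:9]=[C:7](C(F)(F)F)[O:6]1` holds a six-membered ring. Two bonds form, O6-C10 and C5-O8. C7-C9 rises to a double bond, while O6-C7, C9-C5 and C10-O8 each drop to a single bond.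

As drawn, from left to right, this step is a [4+2] cycloaddition of an alpha-oxoketene with a carbonyl compound to a 1,3-dioxin-4-one.

How hard should that be? The forecaster reasoned that the trifluoroacetyl group would make C5 strongly electrophilic. It reasoned that O8 would attack C5 with little resistance. The forecaster judged the barrier from the separated molecules by weighing that ease against the distortion toward the cyclic geometry. The forecaster reasoned that turning the ketene carbon-carbon pi bond and the aldehyde carbon-oxygen pi bond into two carbon-oxygen sigma bonds would release energy. It argued that the lost conjugation of the ketene would hold that release back.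

What must be settled before any figure is what the figure counts: energies are given in electronic energy at ωB97M-V/def2-TZVP//B3LYP-D3(BJ)/def2-SVP in the gas phase, unless something else is named, and a barrier is counted from the separated molecules. How high, then, is the saddle point? The calculation finds a barrier in electronic energy above the separated molecules at ωB97M-V/def2-TZVP//B3LYP-D3(BJ)/def2-SVP in the gas phase that comes to 2.1 kcal/mol. The blind forecast of 11.0 kcal/mol for the barrier in electronic energy above the separated molecules at ωB97M-V/def2-TZVP//B3LYP-D3(BJ)/def2-SVP in the gas phase came out 8.9 kcal/mol too high.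

Is that bare figure all that has to be known? Zero-point energy is the vibrational energy that a molecule keeps even at absolute zero. With that term included, the count comes to a barrier in electronic energy with zero-point energy above the separated molecules at ωB97M-V/def2-TZVP//B3LYP-D3(BJ)/def2-SVP in the gas phase that comes to 3.9 kcal/mol. Enthalpy comes next, with a barrier in enthalpy above the separated molecules at ωB97M-V/def2-TZVP//B3LYP-D3(BJ)/def2-SVP in the gas phase that comes to 3.3 kcal/mol. Free energy brings a barrier in free energy (harmonic, 1 atm) above the separated molecules at ωB97M-V/def2-TZVP//B3LYP-D3(BJ)/def2-SVP in the gas phase that comes to 15.4 kcal/mol. Treating the low modes separately yields a barrier in free energy (low modes after Grimme, 1 atm) above the separated molecules at ωB97M-V/def2-TZVP//B3LYP-D3(BJ)/def2-SVP in the gas phase that comes to 16.6 kcal/mol. What does the standard state do? The harmonic treatment gives a barrier in free energy (harmonic, 1 M) above the separated molecules at ωB97M-V/def2-TZVP//B3LYP-D3(BJ)/def2-SVP in the gas phase that comes to 13.5 kcal/mol. The treatment of low modes gives a barrier in free energy (low modes after Grimme, 1 M) above the separated molecules at ωB97M-V/def2-TZVP//B3LYP-D3(BJ)/def2-SVP in the gas phase that comes to 14.7 kcal/mol.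

All of these start from the separated molecules, and the sceptic asks whether that is the only place to start. The two partners can also sit together in a complex. From that complex the calculation counts a barrier in electronic energy above the complex of the two partners at ωB97M-V/def2-TZVP//B3LYP-D3(BJ)/def2-SVP in the gas phase that comes to 7.6 kcal/mol. Enthalpy from the same start shows a barrier in enthalpy above the complex of the two partners at ωB97M-V/def2-TZVP//B3LYP-D3(BJ)/def2-SVP in the gas phase that comes to 7.4 kcal/mol. The free-energy count stands at a barrier in free energy (harmonic, 1 M) above the complex of the two partners at ωB97M-V/def2-TZVP//B3LYP-D3(BJ)/def2-SVP in the gas phase that comes to 10.5 kcal/mol.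

Where does the step lead? The step has a reaction energy of -26.5 kcal/mol in electronic energy between the separate, relaxed molecules of the two sides at ωB97M-V/def2-TZVP//B3LYP-D3(BJ)/def2-SVP in the gas phase. The blind forecast of -28.0 kcal/mol for the reaction energy in electronic energy between the separate, relaxed molecules of the two sides at ωB97M-V/def2-TZVP//B3LYP-D3(BJ)/def2-SVP in the gas phase came out 1.5 kcal/mol too low, which counts as a hit. The path has a reaction energy of -21.9 kcal/mol in electronic energy between the minima at the two ends of the path at ωB97M-V/def2-TZVP//B3LYP-D3(BJ)/def2-SVP in the gas phase. The geometry level gives a reaction energy of -19.7 kcal/mol in electronic energy between the minima at the two ends of the path at B3LYP-D3(BJ)/def2-SVP in the gas phase.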